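Which groups sit at the reacting atoms of this cation, a chain of five carbons with one oxygen on its middle carbon? The reaction as drawn is `C/[C:3]([C:4](=[OH+])[CH:2]=[CH2:7])=[CH:8]\c1ccccc1>>C[C:3]1=[C:4](O)[CH+:2][CH2:7][C@@H:8]1c1ccccc1`.

The step drawn here, read from left to right, is a Nazarov cyclisation.

What stands at the middle of the chain? C4 carries the oxygen by a double bond, and that oxygen bears a hydrogen and the positive formal charge. C4 itself bears no hydrogen. Its two carbon neighbours are C2 and C3.

What lies on each arm? On one side, C2 bears a hydrogen and is double-bonded to C7, a methylene end with two hydrogens and no other group. On the other side, C3 bears a methyl group and is double-bonded to C8. C8 bears a hydrogen and a phenyl ring. The two ends of the chain are thus C7 and C8, and of these two only C8 carries a group other than hydrogen.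

Which bonds change? C7-C8 forms, joining the two ends of the chain. C7-C2 drops to a single bond. C3-C8 drops to a single bond. No hydrogen changes its atom as drawn, and the methyl group and the phenyl ring stay on the atoms that held them.

What is new in the product? It holds a five-membered carbon ring. C8 is now a stereocentre, bearing the phenyl ring and a hydrogen, and C7 is a ring methylene group. C2 bears a hydrogen and the positive formal charge. The oxygen is a neutral hydroxyl group, and the carbon bearing it shares the ring's double bond with the carbon bearing the methyl group.

Counted from the reactant at its lowest located minimum: electronic energies, gas phase, geometries from B3LYP-D3(BJ)/def2-SVP throughout. The barrier of this step: 14.8 kcal/mol at M06-2X/def2-TZVP; 13.3 kcal/mol at ωB97M-V/def2-TZVP; the move, -1.5 kcal/mol. In its class, 130 steps computed alike, the same change comes to -0.7 kcal/mol in the median and to between -1.4 kcal/mol and -0.2 kcal/mol in eight of ten: this step lies under the lower end of that span. A next step of this class computed alike: its barrier at M06-2X/def2-TZVP plus the class's median, give or take 0.7 kcal/mol, is what to expect at ωB97M-V/def2-TZVP: it held in eight of ten or more of these steps. This step's own sum, 14.1 kcal/mol, misses its barrier at ωB97M-V/def2-TZVP by 0.8 kcal/mol: more than the allowance; with nothing added the two barriers lie 1.5 kcal/mol apart; this step is one of the 130 steps counted.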